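How high is the barrier of this step, and how far does the number differ from one level to the next?

Good question. Let us start with the groups on the atoms that react. One partner, `[CH:1]#[N+:4][NH-:5]`, is a chain of three atoms: C1 carries one hydrogen, N4 in the middle has the formal positive charge, and N5 has the formal negative charge and one hydrogen. The other partner, `c1ccc(CC[C:6]#[CH:9])cc1`, has a carbon-carbon triple bond: C9 at its end carries a hydrogen, and C6 carries a two-carbon chain that ends in a phenyl ring. Here is the whole step: `[CH:1]#[N+:4][NH-:5].c1ccc(CC[C:6]#[CH:9])cc1>>c1ccc(CC[c:6]2[nH:5][n:4][cH:1][cH:9]2)cc1`.

The step drawn here, read from left to right, is a 1,3-dipolar cycloaddition of a nitrile imine to an alkyne.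

Two bonds form, C1-C9 and N5-C6, and the product holds a ring of five atoms: C1, N4, N5, C6 and C9.

The saddle point and the minima on both sides were optimised at B3LYP-D3(BJ)/def2-SVP, and every other level is a single point on those geometries. At the saddle point the reacting atoms form a ring of five atoms. What height does each level give for that saddle point? And how far does each one stand from the geometry's own level?

Unless the sentence names something else, read every energy as electronic energy at B3LYP-D3(BJ)/def2-SVP in the gas phase and every barrier as measured from the separated molecules. The geometry's own level carries a barrier of 3.1 kcal/mol at B3LYP-D3(BJ)/def2-SVP in the gas phase, in electronic energy, above the separated molecules. Next comes a barrier of 11.1 kcal/mol at B3LYP/def2-SVP//B3LYP-D3(BJ)/def2-SVP in the gas phase, in electronic energy, above the separated molecules. The following single point has a barrier of 1.7 kcal/mol at B3LYP-D3(BJ)/6-31G(d)//B3LYP-D3(BJ)/def2-SVP in the gas phase, in electronic energy, above the separated molecules and a barrier of 10.1 kcal/mol at B3LYP-D3(BJ)/6-31G(d)//B3LYP-D3(BJ)/def2-SVP in the gas phase, in electronic energy, above the complex of the two partners. The depth of the complex is no sharp number here: in a double-zeta basis close partners borrow each other's basis functions, and that lowers both the complex and the transition state by a few kcal/mol against the separated molecules. Another basis set brings a barrier of 5.9 kcal/mol at B3LYP-D3(BJ)/def2-TZVP//B3LYP-D3(BJ)/def2-SVP in the gas phase, in electronic energy, above the separated molecules. The calculation then offers a barrier of 5.9 kcal/mol at M06-2X/6-311+G(d,p)//B3LYP-D3(BJ)/def2-SVP in the gas phase, in electronic energy, above the separated molecules. The series of barriers closes with a barrier of 7.1 kcal/mol at ωB97X-D/6-311+G(d,p)//B3LYP-D3(BJ)/def2-SVP in the gas phase, in electronic energy, above the separated molecules.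

Now the two ends of the path, taken in the same order of levels. The starting point is a -112.1 kcal/mol reaction energy at B3LYP-D3(BJ)/def2-SVP in the gas phase, in electronic energy, between the separate, relaxed molecules of the two sides. Beside it stands a -105.7 kcal/mol reaction energy at B3LYP/def2-SVP//B3LYP-D3(BJ)/def2-SVP in the gas phase, in electronic energy, between the separate, relaxed molecules of the two sides. The next entry is a -113.0 kcal/mol reaction energy at B3LYP-D3(BJ)/6-31G(d)//B3LYP-D3(BJ)/def2-SVP in the gas phase, in electronic energy, between the separate, relaxed molecules of the two sides. After that comes a -103.8 kcal/mol reaction energy at B3LYP-D3(BJ)/def2-TZVP//B3LYP-D3(BJ)/def2-SVP in the gas phase, in electronic energy, between the separate, relaxed molecules of the two sides. The calculation continues with a -112.0 kcal/mol reaction energy at M06-2X/6-311+G(d,p)//B3LYP-D3(BJ)/def2-SVP in the gas phase, in electronic energy, between the separate, relaxed molecules of the two sides. The last of these is a -114.3 kcal/mol reaction energy at ωB97X-D/6-311+G(d,p)//B3LYP-D3(BJ)/def2-SVP in the gas phase, in electronic energy, between the separate, relaxed molecules of the two sides.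

That leaves your second question, the distance of each barrier from the geometry's own level. The dispersion term comes up for its own account. At B3LYP-D3(BJ)/def2-SVP, in electronic energy, the D3(BJ) dispersion term lowers the barrier, counted from the separated molecules, by 8.0 kcal/mol. Now the two other basis sets.

With B3LYP-D3(BJ)/def2-SVP as the reference, B3LYP-D3(BJ)/6-31G(d)//B3LYP-D3(BJ)/def2-SVP gives a barrier, counted from the separated molecules, that is 1.4 kcal/mol lower, in electronic energy in the gas phase. With B3LYP-D3(BJ)/def2-SVP as the reference, B3LYP-D3(BJ)/def2-TZVP//B3LYP-D3(BJ)/def2-SVP gives a barrier, counted from the separated molecules, that is 2.8 kcal/mol higher, in electronic energy in the gas phase. Two levels remain, each with a name of its own.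

With B3LYP-D3(BJ)/def2-SVP as the reference, M06-2X/6-311+G(d,p)//B3LYP-D3(BJ)/def2-SVP gives a barrier, counted from the separated molecules, that is 2.8 kcal/mol higher, in electronic energy in the gas phase. With B3LYP-D3(BJ)/def2-SVP as the reference, ωB97X-D/6-311+G(d,p)//B3LYP-D3(BJ)/def2-SVP gives a barrier, counted from the separated molecules, that is 4.0 kcal/mol higher, in electronic energy in the gas phase.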